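Here is what we have on the board: `c1cc(-c2[c:6](c(Nc3ccc4c(ocn4)c3)ncn2)[O-:4])ccc1C.[CH3:7][Cl:9]>>c1nc2ccc(cc2o1)Nc1[c:6]([O:4][CH3:7])c(ncn1)-c1ccc(cc1)C.[Cl-:9]`. Reading the drawing, O4 carries the negative charge and sits on C6, a carbon of a six-membered ring with two ring nitrogens. The ring carbons on either side of C6 bear a phenyl ring with a methyl group on it and an amino nitrogen that links to a fused ring system. C7 is a methyl carbon with Cl9 on it, and it bears nothing else but its three hydrogens. O4-C7 forms and C7-Cl9 breaks.

The change drawn is a halide displacement at carbon by an aryloxide.

How high is the barrier for this step, and how many different numbers can carry that name for one saddle point? We need our conventions on the board. Energies are gas-phase electronic energy, counted from the isolated molecules, unless said otherwise. Both energies and geometries were taken from the neural network potential OrbMol v2.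

For this step the calculation returns a 10.1 kcal/mol barrier, in electronic energy, above the separated molecules. Electronic energy is the bare bottom rung of the ladder, and our next rung is free energy. In the treatment of low modes after Grimme, each vibration's entropy lies between that of a harmonic oscillator and that of a free rotor, the softer the vibration the closer to the rotor, while zero-point energy and enthalpy stay harmonic. On the scale of free energy (low modes treated after Grimme, 298 K, 1 atm), the barrier counted from the separated molecules lies 12.3 kcal/mol above its value in electronic energy. On the free-energy line of the board we write a 22.4 kcal/mol barrier, in free energy, above the separate molecules. The barrier is that of a single starting conformer.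

Now the other question. Do we count from the isolated molecules, or from the two partners bound to each other? The same saddle point also carries a 19.8 kcal/mol barrier, in electronic energy, above the two partners' complex. Counting from the complex of both partners instead of the separated molecules adds 9.7 kcal/mol to the electronic barrier. Beside these on the board stands a 20.7 kcal/mol barrier, in free energy, above the two partners' complex. The potential was trained to match ωB97M-V/def2-TZVPD.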